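Two bonds have to be made in `COc1ccc([C:1]#[N+:5][S-:8])cc1.C[C:7]#[C:4]Br>>COc1ccc(-[c:1]2[n:5][s:8][c:4](Br)[c:7]2C)cc1`: C1-C7 and S8-C4. No bond is drawn as breaking outright, and neither molecule loses an atom. The two triple bonds on the left, C1-N5 and C7-C4, end up as ring bonds on the right. C1 carries the methoxyphenyl ring, C7 the methyl group and C4 the bromine, and each keeps its group in the product. The carbon with the methyl group joins the carbon with the aryl group, and the carbon with the bromine joins the sulfur, which fixes where everything lands. The product has a five-membered ring with one nitrogen, one sulfur and three carbons. The step drawn here, read from left to right, is a 1,3-dipolar cycloaddition of a nitrile sulfide to an alkyne.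

Anyone planning this reaction starts with two plain questions. How high is the climb to the saddle point? And how much does that number depend on the level used to work it out?

The saddle point and the minima on both sides were optimised at B3LYP-D3(BJ)/def2-SVP, in the gas phase. Every other level here is a single point on those geometries, so the atoms stay where they are and only the way of working out the energy changes. For the energies, barriers are counted from the separated molecules; unless something else is named they are given in electronic energy, in the gas phase, at B3LYP-D3(BJ)/def2-SVP. At the geometry's own level, the two molecules have to clear an 11.0 kcal/mol barrier in electronic energy above the separated molecules at B3LYP-D3(BJ)/def2-SVP in the gas phase. The first of the single points gives a 20.2 kcal/mol barrier in electronic energy above the separated molecules at B3LYP/def2-SVP//B3LYP-D3(BJ)/def2-SVP in the gas phase. Next comes a 20.3 kcal/mol barrier in electronic energy above the separated molecules at B3LYP/6-31G(d)//B3LYP-D3(BJ)/def2-SVP in the gas phase. The calculation then returns a 15.7 kcal/mol barrier in electronic energy above the separated molecules at M06-2X/6-31G(d)//B3LYP-D3(BJ)/def2-SVP in the gas phase. The series closes with a 14.8 kcal/mol barrier in electronic energy above the separated molecules at ωB97M-V/def2-TZVP//B3LYP-D3(BJ)/def2-SVP in the gas phase.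

Now the other end of the step: how much energy comes out once the ring stands? The geometry's own level has a reaction energy of -78.8 kcal/mol in electronic energy between the separate, relaxed molecules of the two sides at B3LYP-D3(BJ)/def2-SVP in the gas phase. The first single point has a reaction energy of -68.7 kcal/mol in electronic energy between the separate, relaxed molecules of the two sides at B3LYP/def2-SVP//B3LYP-D3(BJ)/def2-SVP in the gas phase. Next stands a reaction energy of -70.0 kcal/mol in electronic energy between the separate, relaxed molecules of the two sides at B3LYP/6-31G(d)//B3LYP-D3(BJ)/def2-SVP in the gas phase. Then there is a reaction energy of -81.3 kcal/mol in electronic energy between the separate, relaxed molecules of the two sides at M06-2X/6-31G(d)//B3LYP-D3(BJ)/def2-SVP in the gas phase. The series closes with a reaction energy of -86.0 kcal/mol in electronic energy between the separate, relaxed molecules of the two sides at ωB97M-V/def2-TZVP//B3LYP-D3(BJ)/def2-SVP in the gas phase.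

Back to the barrier, the number a synthetic chemist plans around. What separates each level from the one that found the geometry? The dispersion term comes up for its own account: at B3LYP-D3(BJ)/def2-SVP, in electronic energy, the D3(BJ) dispersion term lowers the barrier, counted from the separated molecules, by 9.2 kcal/mol. Now the remaining levels, in the same order as before. To begin with, going from B3LYP-D3(BJ)/def2-SVP to B3LYP/6-31G(d)//B3LYP-D3(BJ)/def2-SVP, in electronic energy in the gas phase, raises the barrier, counted from the separated molecules, by 9.3 kcal/mol. For the next level in the series, going from B3LYP-D3(BJ)/def2-SVP to M06-2X/6-31G(d)//B3LYP-D3(BJ)/def2-SVP, in electronic energy in the gas phase, raises the barrier, counted from the separated molecules, by 4.7 kcal/mol. To close the series, going from B3LYP-D3(BJ)/def2-SVP to ωB97M-V/def2-TZVP//B3LYP-D3(BJ)/def2-SVP, in electronic energy in the gas phase, raises the barrier, counted from the separated molecules, by 3.8 kcal/mol.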